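Start with the groups you can read off the drawing, at and next to the atoms that react: `C/[N:6]=[CH:1]/[CH:8]=[CH:4]\[O:7][Si:5](C)(C)C(F)F>>C[N:6](/[CH:1]=[CH:8]\[CH:4]=[O:7])[Si:5](C)(C)C(F)F`. As drawn, from left to right, this step is a 1,5-shift of a silyl group from oxygen to nitrogen.

What do you have on the left? An open chain, with an imine at one end and a silyl enol ether at the other. N6 is the imine nitrogen, and it bears a methyl group. O7 is the enol oxygen, and it holds the silicon. Between these two heteroatoms lie three carbons, C1, C8 and C4, in that order along the chain. What sits on Si5? Two methyl groups and a difluoromethyl group, which places the two fluorines on a carbon right next to the reacting silicon.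

And what do you have on the right? Again one open chain, now with an aldehyde at one end, where C4 is the carbonyl carbon and O7 the carbonyl oxygen. At the other end stands an enamine nitrogen, N6, and this is the atom that now bears the silyl group.

Which bonds are new, and which are gone? N6-Si5 forms, and O7-Si5 breaks. Along the chain, the drawing places the double bonds differently. C1-C8 rises to a double bond, and C4-O7 rises to a double bond as well. N6-C1 drops to a single bond, and C8-C4 drops to a single bond too.

Energies, geometries and harmonic frequencies alike come from B3LYP-D3(BJ)/def2-SVP, gas phase; in this class one molecule becomes another; both reaction energies are differences between the reactant and the product, each at its lowest located minimum, product side less reactant side; 298.15 K, every species an ideal gas at 1 atm. A correction of +0.3 kcal/mol leads from this step's reaction energy of 2.1 kcal/mol in electronic energy to 2.4 kcal/mol in free energy. The number of molecules stays the same, so translation and nearly all rotation carry over: the entropy term alone comes to +0.1 kcal/mol; the rest of the correction, +0.2 kcal/mol, is zero-point energy and thermal enthalpy. Whatever the class, over 14,077 computed steps in which one molecule becomes another, the largest with 26 non-hydrogen atoms, the middle one of the corrections is 0.0 kcal/mol; four in five stay between -1.7 kcal/mol and +2.8 kcal/mol; for a step whose class is not counted, that gives: the electronic reaction energy as it stands, margin 2.8 kcal/mol. Set apart as this class, 66 counted steps show a median correction of +1.4 kcal/mol, with +0.3 kcal/mol to +2.5 kcal/mol for four in five; this step's own correction lies at the lower end of that range. On a further step of the class the estimate of the reaction energy in free energy is its electronic reaction energy plus 1.4 kcal/mol, give or take 1.1 kcal/mol, as far as that range reaches from the median; both margins are on the correction between the two kinds of energy, neither on the level's own error. Worked on this step, the rule by the count of molecules keeps 2.1 kcal/mol; computed: 2.4 kcal/mol; 0.3 kcal/mol apart, inside the count's margin of 2.8 kcal/mol. By the class's median, 2.1 kcal/mol plus 1.4 kcal/mol, the estimate for this step is 3.5 kcal/mol: a gap of 1.1 kcal/mol to the computed 2.4 kcal/mol, inside the class's margin of 1.1 kcal/mol; on this step the rule by the count of molecules is the closer of the two.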